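`O=c1o[cH:4][cH:3][cH:5][c:9]1F.C1CC1[C:8]#[CH:6]>>O=C1O[C@@H:4]2[CH:3]=[CH:5][C@@:9]1(F)[CH:6]=[C:8]2C1CC1`

`O=c1o[cH:4][cH:3][cH:5][c:9]1Cl.C1CC1[C:8]#[CH:6]>>O=C1O[C@H:4]2[CH:3]=[CH:5][C@:9]1(Cl)[CH:6]=[C:8]2C1CC1`

Taken from left to right as drawn, each of the two reactions is a Diels-Alder reaction of a 2-pyrone with an alkyne.

The fluoro member and the chloro member share their alkyne partner, which carries a cyclopropyl group on C8 and a hydrogen on C6. On the left-hand side of each stands this alkyne beside a pyrone ring, in which the ring oxygen is bonded to C4 and the carbonyl carbon to C9, with C3 and C5 between C4 and C9. On the right-hand side of each stands one bicyclic lactone, in which C4 and C9 are the bridgeheads, linked by three bridges of two atoms each: the ring oxygen with the carbonyl carbon, C3 with C5, and C8 with C6. Two bonds form, C9-C6 and C4-C8, and no bond breaks. C6-C8 is a triple bond on the left-hand side and a double bond on the right-hand side. C5-C3 rises to a double bond, while C3-C4 and C9-C5 drop to single bonds. The one changed group is the halogen on C9: fluorine in the fluoro member, chlorine in the chloro member. On both sides it sits directly on C9, one of the two atoms of the new bond C9-C6.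

A reaction energy is, for both members, the difference between the separate, relaxed molecules of the two sides, left-hand side subtracted from right-hand side; lower means further towards the negative; at 1.0 kcal/mol or less apart, two reaction energies are too close to call; the four reaction energies are electronic energies, computed for the gas phase; at neither level is a structure relaxed again: reactants and products stand as optimised at B3LYP-D3(BJ)/def2-SVP.

The fluoro member's reaction energy at M06-2X/def2-TZVP amounts to -35.9 kcal/mol, the chloro member's to -33.2 kcal/mol: the fluoro member is lower in reaction energy by 2.7 kcal/mol.

At ωB97M-V/def2-TZVP the fluoro member shows a reaction energy of -40.7 kcal/mol, the chloro member one of -38.7 kcal/mol; the fluoro member's reaction energy is the lower of the two, by 2.0 kcal/mol.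

The difference, the chloro member's reaction energy less the fluoro member's, is what a formal exchange would cost or give: the chloro member's reaction forwards together with the fluoro member's backwards.

From M06-2X/def2-TZVP to ωB97M-V/def2-TZVP, -4.8 kcal/mol is the shift of the fluoro member's reaction energy and -5.5 kcal/mol that of the chloro member's; the difference between the two changes by 0.7 kcal/mol, from +2.7 kcal/mol to +2.0 kcal/mol.

For 550 counted pairs from 320 reactions of the class, by size, reaction energies shift by 4.8 kcal/mol in the median and differences change by 0.5 kcal/mol; eight in ten differences change by no more than 0.8 kcal/mol; for the 435 pairs that can be ranked at M06-2X/def2-TZVP, the ranking at ωB97M-V/def2-TZVP is the same in 402, reversed in none and too close to call in 33; this pair was itself counted for the class.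

If a pair is a new one of this class, estimate the difference at ωB97M-V/def2-TZVP by the one at M06-2X/def2-TZVP; eight times out of ten the two lie within 0.8 kcal/mol; in 402 of the 435 ranked pairs the lower member stays the same; a difference changes by 0.5 kcal/mol in the median, a reaction energy on its own shifts by 4.8 kcal/mol: at least twice as much; the accuracy of either level is not what these counts test.

In this pair the difference changes by 0.7 kcal/mol, within the rule's 0.8 kcal/mol; and the fluoro member keeps the lower reaction energy from M06-2X/def2-TZVP to ωB97M-V/def2-TZVP.

How often such an estimate holds was counted on some computed cases of the class; for further cases it may hold less often.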